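Begin with the ring of atoms in which the bonds change, and take it from the reaction as drawn: `CO[C@@H:3]([CH:5]=[CH2:4])[O:9][C:8]#[N:6]>>CO/[CH:3]=[CH:5]\[CH2:4][N:6]=[C:8]=[O:9]`. At the saddle point of this step the reacting atoms form a ring of six: C3, C5, C4, N6, C8 and O9. What stands at the two ends? On the left you have `[CH2:4]=[CH:5][C@H:3](OC)[O:9][C:8]#[N:6]`, a cyanate whose oxygen O9 sits on C3, and C3 also carries the alkene of C5 and C4. On the right you have `CO/[CH:3]=[CH:5]\[CH2:4][N:6]=[C:8]=[O:9]`, an isocyanate whose nitrogen N6 sits on the methylene carbon C4.

The step drawn here, read from left to right, is a [3,3]-sigmatropic rearrangement of an allylic cyanate or thiocyanate to an isocyanate or isothiocyanate.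

Now walk round the ring with me. Which bond breaks? O9-C3 breaks, so the cyanate oxygen comes away from C3. Which bond forms? N6-C4 forms, so the nitrogen of that same group ends up on C4, at the other end of the three-carbon chain. One bond forms and one breaks, and the remaining four bonds of the ring stay in place with a new order. Take the carbon chain: C5-C4 drops to a single bond, and C3-C5 rises to a double bond. The alkene has moved one place along the chain. Now take the group that travels: C8-O9 rises to a double bond, and N6-C8, drawn triple on the left, is drawn double on the right. C8 stays bonded to both N6 and O9 in the same step, so the group is held through its oxygen on the left and through its nitrogen on the right.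

What does this step bear at its reacting atoms? Look at C3. On the left it carries a methoxy group and a hydrogen beside O9 and C5, and it is a stereocentre as drawn. On the right it is an alkene carbon with the same methoxy group and hydrogen, and the double bond is drawn with the methoxy group and C4 on the same side. And the other two carbons? C5 carries one hydrogen at both ends of the step, and C4 carries two. The methoxy group on C3 is thus the one substituent on the chain.

A bond's progress is the share made of its change in Wiberg bond order from end to end of the path; the energies, electronic, in the gas phase, at B3LYP-D3(BJ)/def2-SVP, count from the minimum at the reactant end of the path. 8.9 kcal/mol up to the saddle point, -28.3 kcal/mol from end to end of the path. The saddle point in numbers: N6-C4 2.62 Å (bond order 0.13) and O9-C3 2.11 Å (bond order 0.26). At the saddle point the two forming and breaking bonds have come 40% of their way on the mean; its class, 162 steps computed alike, has a median of 38%, with eight of ten from 34% to 41%: this step lies at the upper edge of that span, within a point of its end. Up to a reaction energy of -29.8 kcal/mol, their median, these steps make up the more downhill half, with saddle points at a median of 36%; the other half at 40%: in this class the bonds have come less far at the saddle points of the more downhill steps; this step is of the less downhill half. Its class beside two others computed alike, in the order of their median reaction energies; each gives that median and the median of how far the bonds have come at the saddle points: a 1,3-dipolar cycloaddition of a nitrile oxide to an alkyne, 118 steps: -76.2 kcal/mol, 18%; this step's class, 162 steps: -29.8 kcal/mol, 38%; a loss of carbon dioxide from a 1,3,4-oxathiazol-2-one to a nitrile sulfide, 44 steps: +8.6 kcal/mol, 62%. A next step of this step's class has 4 points to allow for around the class's median: eight of ten or more of its steps keep within that; less far the more downhill that next step is.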